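Between the two sides of `C[CH2:6]\[CH:3]=[CH:2]/[CH:9]=[CH:1]\C=C\C(F)(F)F>>C/[CH:6]=[CH:3]/[CH:2]=[CH:9]\[CH2:1]/C=C/C(F)(F)F`, the bond to be made is H6-C1 and the bond to be broken is H6-C6.

As drawn, from left to right, this step is a [1,5]-sigmatropic hydrogen shift.

The reactant is an open chain of nine carbon atoms with a methyl group at one end and a trifluoromethyl group at the other. It has no ring and no formal charge, and fluorine is the only element in it besides carbon and hydrogen. Three carbon-carbon double bonds alternate with single bonds along the chain. C6 is a methylene carbon: it bears the methyl group, C3, H6 and a second hydrogen. C6 is joined to C3 by a single bond. C3 and C2 each bear one hydrogen, and the double bond between them is drawn cis. C2 is joined to C9 by a single bond. C9 and C1 each bear one hydrogen, and the double bond between them is also drawn cis. C1 is bonded on its other side to a third double bond, drawn trans, whose outer carbon carries the trifluoromethyl group; the bonds of that unit do not stand among those that change.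

The reacting carbons are five neighbours along the chain, in the order C6, C3, C2, C9, C1, and H6 sits on one end of this run. C1, at the other end, bears one hydrogen in the reactant. H6-C6 breaks and H6-C1 forms. C6-C3 rises to a double bond, and C2-C9 rises to a double bond. C3-C2 drops to a single bond, and C9-C1 drops to a single bond.

New in the product are two adjacent double bonds, C6-C3 drawn trans and C2-C9 drawn cis. C6 now bears the methyl group, C3 and one hydrogen, and C1 is a methylene carbon bearing the former H6 and a second hydrogen.

In this class one molecule passes through the saddle point; level, geometries and harmonic frequencies: B3LYP-D3(BJ)/def2-SVP; an ideal gas, 298.15 K, 1 atm; barriers count from the reactant at its lowest located minimum.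

A Gibbs free energy of activation adds to the electronic barrier the changes in zero-point energy, thermal enthalpy and, times minus the temperature, entropy.

The barrier goes from 38.6 kcal/mol in electronic energy to 36.8 kcal/mol in free energy: by -1.8 kcal/mol.

610 reactions of the class are counted: their median correction is -1.9 kcal/mol, and four of five run from -2.9 kcal/mol to -1.1 kcal/mol; here it lies inside that range.

For a further reaction of the class: its electronic barrier less 1.9 kcal/mol, margin 1.0 kcal/mol: enough in at least four of five counted reactions.

Here: 38.6 kcal/mol less 1.9 kcal/mol leaves 36.7 kcal/mol, against 36.8 kcal/mol computed: 0.1 kcal/mol apart, inside the margin.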